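Which bonds have to be made and broken in `C[C:7](=[CH2:9])[N-:8][N+:2]#[C:5]c1ccc(F)cc1>>C[C:7]1=[N:8][N:2]=[C:5](c2ccc(F)cc2)[CH2:9]1`? The step drawn here, read from left to right, is a 1,5-electrocyclisation of an N-vinyl nitrile imine. Take what you must make: C5-C9, a new carbon-carbon bond between the nitrile imine carbon C5 and the methylene end C9. And what must you break? The drawing shows no pair of atoms parting altogether, and both sides hold the same atoms, so one molecule turns into one molecule. Now read the left side as an open chain. C9 carries two hydrogens and is double-bonded to C7. C7 bears a methyl group and is bonded to N8, the atom with the formal negative charge. N8 is bonded to N2, the atom with the formal positive charge, and N2 is triply bonded to C5. C5 bears a phenyl ring with fluorine para to it. What do you find on the right? The product is a ring of five atoms with no formal charges, in which the methylene carbon C9 stands between C5 and C7. How do the multiple bonds change? C7-C9 drops to a single bond. C5-N2 drops to a double bond. N8-C7 rises to a double bond. A reaction energy is the difference between the reactant and the product, each at its lowest located minimum; all energies are electronic energies in the gas phase; the geometries come from B3LYP-D3(BJ)/def2-SVP and stay the same at both levels. This step's reaction energy reads -46.0 kcal/mol at M06-2X/def2-TZVP and -52.3 kcal/mol at ωB97M-V/def2-TZVP: the reaction energy shifts by -6.3 kcal/mol. Within the class, over 133 counted steps, the shift has its median at -5.8 kcal/mol; -6.5 kcal/mol to -5.1 kcal/mol holds eight of ten; this step is among those counted and lies inside that span. For a further step of this class, the reaction energy at ωB97M-V/def2-TZVP is estimated as the one at M06-2X/def2-TZVP less 5.8 kcal/mol, give or take 0.7 kcal/mol (how far that span reaches from its median); it is the shift's spread that the margin measures: how near either level comes to the true value is another matter. For this step the rule yields -46.0 kcal/mol less 5.8 kcal/mol, that is -51.8 kcal/mol, against -52.3 kcal/mol at ωB97M-V/def2-TZVP, 0.5 kcal/mol away, inside the margin.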